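Which bonds change in `N/[CH:1]=[CH:9]\C[N:6]=[C:2]=O>>N[C@H:1]1[C:2](=O)[N:6]2C[C@H:9]21`, and what barrier do two kinds of calculation on one set of geometries give for this step among the steps of its class? C1-C2 and C9-N6 have to be made, while C1-C9 and N6-C2 each drop to a single bond. The steps of one class all share one pattern of changing bonds between the same elements; in this step a carbon-carbon bond forms, a carbon-nitrogen bond forms, a carbon-carbon double bond becomes a single bond and a carbon-nitrogen double bond becomes a single bond; the members are steps that start from one molecule, taken from a public data set and computed anew. The sorting looks at the changing bonds and at which of them share an atom, at nothing beyond in the molecule; the members hold up to 9 non-hydrogen atoms. The reactant is one open-chain molecule with two unsaturated ends. At one end stands the C1-C9 double bond: C1 carries an amino group and one hydrogen, C9 carries one hydrogen and a methylene group, and the amino group and the methylene group lie cis across that double bond. At the other end stands an isocyanate group, in which N6 is doubly bonded to C2 and C2 is doubly bonded to oxygen. The methylene group links C9 to N6. At the saddle point the reacting atoms C1, C2, N6 and C9 form a ring of four atoms. The product is a bicycle: a four-membered lactam ring of C1, C2, N6 and C9 shares the new C9-N6 bond with a three-membered ring of N6, C9 and the methylene carbon. C1 now bears the amino group, one hydrogen, C2 and C9; C2 is a carbonyl carbon bonded to C1 and N6; N6 is bonded to C2, C9 and the methylene carbon; C9 bears one hydrogen. On geometries from B3LYP-D3(BJ)/def2-SVP throughout: electronic energies in the gas phase, with barriers from the minimum at the reactant end of the path. The barrier of this step: 64.7 kcal/mol at B3LYP/def2-SVP; 64.1 kcal/mol at B3LYP-D3(BJ)/def2-SVP; the move, -0.6 kcal/mol. Of its class 91 steps are computed alike: for them that move has a median of -0.4 kcal/mol, and eight of ten lie between -1.6 kcal/mol and +0.5 kcal/mol: this step lies inside that span. In the median the class hardly moves, by -0.4 kcal/mol: what matters is the allowance; the barrier at B3LYP-D3(BJ)/def2-SVP of a next step computed alike is estimated by its barrier at B3LYP/def2-SVP with the class's median added, give or take 1.2 kcal/mol: of the steps counted, eight of ten or more bear that out. Left as it stands, this step's 64.7 kcal/mol at B3LYP/def2-SVP lies 0.6 kcal/mol from its barrier at B3LYP-D3(BJ)/def2-SVP; the sum with the median, 64.3 kcal/mol, is 0.2 kcal/mol off, within the allowance. This step is itself among the 91 steps counted.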